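On the left of `C[S@@:3]([CH2:7][CH:2]=[CH2:6])=[O:8]>>C[S:3][O:8][CH2:6][CH:2]=[CH2:7]`, sulfur S3 carries a methyl group, the doubly bonded oxygen O8 and the methylene carbon C7. C7 is bonded to C2, which is joined by a double bond to the terminal methylene carbon C6.

As drawn, from left to right, this step is a [2,3]-sigmatropic rearrangement of an allylic sulfoxide or selenoxide (the Mislow-Evans type).

What is each molecule? The reactant is an allylic sulfoxide, with a stereocentre at S3 as drawn. The product is a sulfenate ester: O8 stands between S3 and C6, S3 has the methyl group as its other partner, and C7 is a terminal methylene carbon.

Which bonds are new, and which are gone? C6-O8 forms, and C7-S3 breaks. S3-O8 drops to a single bond, C2-C7 rises to a double bond, and C6-C2 drops to a single bond.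

Which atoms make up the ring at the transition state? S3, O8, C6, C2 and C7 are its five atoms.

By reaction energy is meant the difference between the reactant and the product, each at its lowest located minimum; both levels are run on one set of geometries, from B3LYP-D3(BJ)/def2-SVP; all energies are electronic energies in the gas phase.

The reaction energy of this step is -9.1 kcal/mol at B3LYP-D3(BJ)/def2-SVP, 3.6 kcal/mol at B3LYP-D3(BJ)/def2-TZVP; that is a shift of +12.7 kcal/mol; the two levels give the reaction energy opposite signs.

Within the class, over 139 counted steps, the shift has its median at +11.6 kcal/mol; +6.5 kcal/mol to +13.0 kcal/mol holds eight of ten; this step, one of those counted, lies inside that span.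

As to a further step of the class, the estimate of the reaction energy at B3LYP-D3(BJ)/def2-TZVP is the value at B3LYP-D3(BJ)/def2-SVP plus 11.6 kcal/mol, with a margin of 5.1 kcal/mol, that span's farthest reach from its median; the margin tells how well the one level can stand in for the other in this class, not how accurate either is.

Worked on this step, -9.1 kcal/mol plus 11.6 kcal/mol makes 2.5 kcal/mol; at B3LYP-D3(BJ)/def2-TZVP the calculation gives 3.6 kcal/mol, 1.1 kcal/mol away, inside the margin.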